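At the reactant end there are two molecules. One is `O=[C:9]=[CH2:10]`, whose carbon C9 carries an oxygen on one side and the methylene carbon C10 on the other. Its partner is `[OH:5]/[CH:4]=[CH:1]\[C:6]#[CH:8]`, a chain that runs from the hydroxyl group, O5 with its hydrogen H5, over C4 and C1 to the triple bond between C6 and the terminal carbon C8.

The product is `O=[C:9]([CH:8]=[C:6]=[CH:1][CH:4]=[O:5])[CH3:10]`. Reading the two sides against each other gives the list of changes. C9-C8 forms and joins the two molecules. C10-H5 forms and turns the methylene end into a methyl group. O5-H5 breaks. Inside the chain, C4-O5 rises to a double bond, C4-C1 drops to a single bond, C1-C6 rises to a double bond, and the triple bond C8-C6 is drawn as a double bond in the product. C10-C9 drops to a single bond.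

How are the reacting atoms arranged when all this happens? Going round from H5 over O5, C4, C1, C6, C8, C9 and C10 returns to H5, so the reacting atoms form a ring of eight atoms at the transition state.

Three things are open. Where on the path does the transition state lie, and how high is it? How do the two bonds to H5 change relative to each other? And where do the atoms stand at the product end?

Two conventions are needed for what comes next. Throughout, by bond order is meant the Wiberg bond order in the IAO basis, by charge the IAO charge. Also, energies are given in electronic energy at B3LYP-D3(BJ)/def2-SVP in the gas phase, unless something else is named, and a barrier is counted from the complex of the two partners.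

The place to look at now is the top of the climb, and there the three bonds that form or break. In the calculation, the transition state comes at 31% of the stretch of the path in which the bonds change. The hydrogen H5 and the carbon pair C9 and C8 are the things to watch: at 31% of the stretch of the path in which the bonds change the electronic energy at B3LYP-D3(BJ)/def2-SVP in the gas phase is 14.0 kcal/mol above the complex of the two partners, with C10-H5 at 1.75 Å (bond order 0.19), C9-C8 at 1.88 Å (0.46), O5-H5 at 1.04 Å (0.65).

How high is this point? The geometry's own level yields a barrier in electronic energy above the complex of the two partners at B3LYP-D3(BJ)/def2-SVP in the gas phase that comes to 14.0 kcal/mol. On the same geometry a second treatment has a barrier in electronic energy above the complex of the two partners at ωB97M-V/def2-TZVP//B3LYP-D3(BJ)/def2-SVP in the gas phase that comes to 21.3 kcal/mol.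

Does the path pause anywhere between the two ends? According to the computed profile, the path runs in one stage.

The hydrogen H5 leaves one atom and arrives at another. How are its two bonds related in time? The bond orders say that along the path O5-H5 and C10-H5 change together.

What remains is the product end, with the methyl group on C9, the new link to C8 and the aldehyde oxygen O5 now parted from H5. The optimised path shows that at 99% of the stretch of the path in which the bonds change the electronic energy at B3LYP-D3(BJ)/def2-SVP in the gas phase is 26.2 kcal/mol below the complex of the two partners, with C10-H5 at 1.10 Å (bond order 0.91), C9-C8 at 1.54 Å (0.90), O5-H5 at 2.26 Å (0.02).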